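The two molecules are a butadiene bearing a methyl group and a fluorine on its two inner carbons, and an aldehyde whose carbonyl carbon carries a cyclopropyl ring: `C[C:2](=[CH2:4])[C:5](F)=[CH2:7].C1CC1[CH:1]=[O:8]>>C[C:2]1=[C:5](F)[CH2:7][O:8][C@@H:1](C2CC2)[CH2:4]1`. The product is a six-membered ring holding one oxygen and one carbon-carbon double bond. Two bonds form, C4-C1 and C7-O8, and no bond breaks. In the calculation, where the path begins, the two partners lie side by side in one complex.

Reactant end of the path, transition state, product end: in that order, the Wiberg orders (IAO basis, at B3LYP-D3(BJ)/def2-SVP) of the bonds that change: C4-C1 0.00, 0.51, 0.99; C7-O8 0.01, 0.36, 0.98; C2-C5 1.04, 1.35, 1.79; C4-C2 1.87, 1.35, 1.01; C5-C7 1.84, 1.45, 1.00; C1-O8 1.87, 1.40, 0.94.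

C4-C1 joins the methylene end next to the methyl-bearing carbon to the carbonyl carbon, and C7-O8 joins the methylene end next to the fluorine-bearing carbon to the carbonyl oxygen. At the endo saddle point, where the reacting atoms make a ring of six, among the bonds that form or break the one furthest along at the transition state is C4-C1, which forms, at 51% of its change in bond order; the one least far along is C7-O8, which forms, at 36%. The synchronicity at the transition state is 0.82: it is counted only over the bonds that form or break (C4-C1 and C7-O8), not over those that only change their order, and 1 would mean that all of them have gone through the same share of their change in bond order.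

In e, and once more in the order reactant end of the path, transition state, product end, the labelled atoms bear these IAO charges, at B3LYP-D3(BJ)/def2-SVP: C4 -0.29, -0.28, -0.25; C2 0.00, 0.04, -0.04; C5 0.28, 0.24, 0.24; C7 -0.36, -0.18, -0.06; C1 0.27, 0.17, 0.10; O8 -0.39, -0.45, -0.40.

C1 is the aldehyde carbon, bonded to the cyclopropyl ring, to one hydrogen and to O8; among the labelled atoms C1 has become more negative by 0.10 e on the way to the transition state, more than any other. C7 is the terminal methylene carbon attached to the carbon that bears fluorine; among the labelled atoms C7 has become more positive by 0.18 e on the way to the transition state, more than any other. Reactant end of the path, transition state, product end: in that order, the sum of the Wiberg orders of the changing bonds that end at one atom: C1 (C4-C1 and C1-O8): 1.87, 1.91, 1.93, all three within 0.10 of each other; C7 (C7-O8 and C5-C7): 1.85, 1.81, 1.98, the transition state's neither the lowest nor the highest of the three by as much as 0.10.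

For the closing of C4-C1 and C7-O8 the computed climb comes out as a 30.5 kcal/mol barrier in electronic energy above the separated molecules at ωB97M-V/def2-TZVP//B3LYP-D3(BJ)/def2-SVP in the gas phase.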